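We begin at the reactant end of the path, with the whole step written out on the board: `Fc1cc(F)cc(C[C:2]#[CH:5])c1.Cl[B:3](Cl)[Cl:9]>>Fc1cc(F)cc(C/[C:2](=[CH:5]/[Cl:9])[B:3](Cl)Cl)c1`. As drawn, from left to right, this step is a haloboration of an alkyne, boron and the halogen adding to one side over four centres. The left partner carries a benzene ring with two fluorine atoms and a methylene group. That methylene group is joined to C2 of the triple bond, and C5 at the other end of that triple bond carries a hydrogen. The right partner is boron trichloride; its boron is B3, and one of its three chlorine atoms is Cl9. On the right of the arrow, C2 holds B3 and the methylene group, C5 holds Cl9 and the hydrogen, and B3 holds two chlorine atoms. Reading the two sides against each other, C2-B3 forms, C5-Cl9 forms and B3-Cl9 breaks, so two bonds form and one breaks. The triple bond between C2 and C5 is drawn double on the right.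

Before we walk along the path, we agree on our terms: unless something else is named, an energy here is an electronic energy at B3LYP-D3(BJ)/def2-SVP in the gas phase and a barrier is counted from the complex of the two partners. Likewise, the bond orders are of Wiberg's kind, in the IAO basis.

We now watch the three bonds C2-B3, C5-Cl9 and B3-Cl9. Once 24% of the stretch of the path in which the bonds change lies behind, the electronic energy at B3LYP-D3(BJ)/def2-SVP in the gas phase has come to 20.5 kcal/mol above the complex of the two partners; C2-B3 measures 1.85 Å (bond order 0.48), C5-Cl9 measures 2.59 Å (0.08), B3-Cl9 measures 1.87 Å (0.91).

Where on the way does the transition state of C2, C5, B3 and Cl9 lie? The transition state is reached at 33% of the stretch of the path in which the bonds change. How high is the transition state in which C2, C5, B3 and Cl9 meet? The climb comes out as a 21.8 kcal/mol barrier above the complex of the two partners, in electronic energy at B3LYP-D3(BJ)/def2-SVP in the gas phase. Beside it stands a 24.4 kcal/mol barrier above the complex of the two partners, in electronic energy at ωB97M-V/def2-TZVP//B3LYP-D3(BJ)/def2-SVP in the gas phase.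

How far have C2-B3, C5-Cl9 and B3-Cl9 come on average at the transition state? At the transition state the three forming and breaking bonds stand, on average, at 40% of their change in bond order; under 40% counts as early and over 60% as late, so it is central; the per cent of the stretch measures something else, the place on the way. Which bond stands in front there, C2-B3, C5-Cl9 or B3-Cl9? At the transition state, C5-Cl9 is less advanced than C2-B3, and at the transition state, B3-Cl9 is less advanced than C2-B3.

Do C2-B3, C5-Cl9 and B3-Cl9 change together or one after the other? Along the path C5-Cl9 lags behind C2-B3, and along the path B3-Cl9 lags behind C2-B3. Where does each of these bonds reach half of its change? C2-B3 reaches half of its change at 26% of the stretch of the path in which the bonds change, C5-Cl9 reaches half of its change at 44% of that stretch, and B3-Cl9 reaches half of its change at 48% of that stretch. Along the path C5-Cl9 and B3-Cl9 change together. Along the path the bonds change in one stage.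

Now we look at C5-Cl9 and B3-Cl9 again. Once 76% of the stretch of the path in which the bonds change lies behind, the electronic energy at B3LYP-D3(BJ)/def2-SVP in the gas phase has come to 1.7 kcal/mol below the complex of the two partners; C2-B3 measures 1.55 Å (bond order 0.93), C5-Cl9 measures 1.80 Å (0.98), B3-Cl9 measures 2.52 Å (0.18). From the point at 76% of that stretch the energy has 11.3 kcal/mol yet to fall to the minimum at the product end of the path. The calculation gives a -13.0 kcal/mol reaction energy between the minima at the two ends of the path, in electronic energy at B3LYP-D3(BJ)/def2-SVP in the gas phase.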